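`[H]/[N:10]=[C:8](\C#N)[NH:7][CH2:2]C>>C[CH-:2][NH+:7]=[C:8](C#N)[NH2:10]` is the first reaction, and its named atoms are checked one by one against the drawing. H2 is one of the two hydrogens on C2. C2 is the methylene carbon of an ethyl group: it bears a methyl group, two hydrogens and the nitrogen N7. N7 is an amino nitrogen with one hydrogen of its own, placed between C2 and C8. C8 is the central carbon, with three neighbours: N7 by a single bond, a cyano group by a single bond, and N10 by a double bond. N10 is an imine nitrogen that carries one hydrogen.

Now check what changes. C2-H2 breaks and N10-H2 forms, which is a hydrogen passing from carbon to nitrogen along the row C2, N7, C8, N10. C8-N10 drops to a single bond, and the double bond of C8 is drawn to N7 on the product side. What is there at the end that was absent at the start? N10 is now an amino nitrogen with two hydrogens. C2 keeps one hydrogen and its methyl group and is drawn with a formal negative charge. N7 is drawn with a formal positive charge. The cyano group and the methyl group stand unchanged on both sides. The product `C[CH-][NH+]=C(N)C#N` holds the same atoms as the reactant `[H]/N=C(\C#N)NCC`; one molecule goes in, one comes out, and no ring is drawn on either side.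

`C/[C:12](N)=[CH:11]\[CH:3]=[CH:5]/N>>C[C@:12]1(N)[C@@H:5](N)[CH:3]=[CH:11]1` is the second reaction. C12, C11, C3 and C5 are the four carbons of an open chain with two double bonds, one between C12 and C11, the other between C3 and C5, and a single bond from C11 to C3 in the middle. C12 is a chain end that bears a methyl group and an amino group and has no hydrogen. C11 and C3 are the inner carbons, each with one hydrogen. C5 is the other chain end, with one hydrogen and an amino group.

Check the changes here too. C12-C5 forms, and the two chain ends are joined. C12-C11 drops to a single bond, C11-C3 rises to a double bond, and C5-C3 drops to a single bond. The product is a ring of four carbon atoms with one double bond in it. Both ring carbons that bear an amino group are stereocentres as drawn, and one of them also carries the methyl group. No hydrogen changes its place: every hydrogen stays on the atom that held it at the start.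

Where are the two alike? Both reactants are open chains, both carry nitrogen, and in both the labelled heavy atoms stand four in a row. Where do they part? One row alternates carbon and nitrogen, the other is all carbon. One product is an open chain with two formal charges and a cyano group, the other an uncharged ring with two amino groups. They differ in a good deal.

Count the bonds to hydrogen in each reactant, one atom at a time. In the reactant of the first reaction: one on N10, one on N7, two on C2, three on the methyl group, seven altogether. In the reactant of the second reaction: three on the methyl group, two on each of the two amino groups, one each on C11, C3 and C5, ten altogether.

Set side by side by what moves, one or more of the bonds that form or break in the first reaction end at a hydrogen atom, in the second reaction none does; both start from one molecule and end as one. The level is ωB97M-V/def2-TZVP on geometries from B3LYP-D3(BJ)/def2-SVP in the gas phase throughout; each barrier is counted from the minimum at the reactant end of the path. Temperature 298.15 K; zero-point and thermal terms from a frequency calculation at B3LYP-D3(BJ)/def2-SVP. The first reaction's barrier in kcal/mol: electronic energy 50.3; with zero-point energy 47.0; enthalpy 46.5; free energy (harmonic, 1 atm) 48.3; free energy (low modes after Grimme, 1 M) 47.7. For the second reaction, in kcal/mol: 49.3 in electronic energy, 48.0 with zero-point energy, 47.5 as an enthalpy, 48.7 as a free energy (harmonic, 1 atm), 48.6 as a free energy (low modes after Grimme, 1 M). A move of the standard state from 1 atm to 1 M changes neither free-energy barrier: one species goes in and one saddle point comes out in each reaction. The low modes' treatment after Grimme moves the first reaction's barrier by -0.6 and the second's by -0.1 kcal/mol in the last step, apart from the standard state.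

Of the hydrogen shift and the ring closure the calculation finds that the two barriers lie within 1.0 kcal/mol of each other at both ends of the series, in electronic energy and in free energy (low modes after Grimme, 1 M). H2 goes from the carbon C2 to the nitrogen N10 within one molecule: among the 624 reactions from one molecule, where a hydrogen goes from carbon to nitrogen, the zero-point step has a median of -3.9 and its first and last tenth at -4.9 and -3.1 kcal/mol: the first reaction's, -3.3 kcal/mol, lies between these two tenths. Where the four carbon atoms close their ring, -1.3 kcal/mol is the second reaction's zero-point step; the 2,894 reactions from one molecule with no hydrogen among the atoms whose bonds form or break, whose changing bonds close a ring of four, have a median of -1.9, with the first tenth at -3.3 and the last at -0.8 kcal/mol: it lies between the two tenths. With the hydrogen shift next to the ring closure, adding zero-point energy moves the first reaction's barrier by -3.3 and the second reaction's by -1.3 kcal/mol: the first reaction's step is the lower by 2.0 kcal/mol. Seven bonds to hydrogen were counted in the open-chain reactant with the cyano group and ten in the diene, and above 2,500 cm-1 the first reaction has seven modes in the reactant and six at the saddle point, the second ten and ten; in both the first count equals the number of bonds to hydrogen atoms. C2-H2 is the bond to hydrogen that breaks, N10-H2 the one that forms, and of the two zero-point steps the modes above 2,500 cm-1 give -4.7 in the first reaction and -0.7 kcal/mol in the second, 4.0 kcal/mol apart, the lower in the first reaction; all other modes together give +1.4 in the first and -0.6 kcal/mol in the second. Beyond the two molecules drawn, the zero-point step is the lower where a hydrogen is among the atoms whose bonds form or break, as in 79 of 100 pairs of this kind. The modes above 2,500 cm-1 are the stretches of the bonds to hydrogen; in the first reaction the one such bond that breaks has no stretch of that kind at the saddle point: it has become the motion over the barrier, which carries no zero-point energy: so the first reaction's barrier with zero-point energy falls.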